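In `CC[C:2]#[N+:9][CH2-:5].COc1ccc([C:6]#[CH:4])cc1>>CC[C:2]1=[N:9][CH2:5][C:6](c2ccc(OC)cc2)=[CH:4]1` two bonds have to be made, C2-C4 and C5-C6, and none is drawn as breaking. As drawn, from left to right, this step is a 1,3-dipolar cycloaddition of a nitrile ylide to an alkyne. The ylide, `[CH2-:5][N+:9]#[C:2]CC`, is a chain of three reacting atoms: C2, N9 and C5. C2 carries an ethyl group and is triply bonded to N9, which bears the formal positive charge. C5 is a methylene end with two hydrogens and the formal negative charge, and it is joined to N9 by a single bond. The alkyne, `[CH:4]#[C:6]c1ccc(OC)cc1`, has its triple bond between C4 and C6. C4 is the terminal carbon and carries one hydrogen. C6 carries a phenyl ring with a methoxy group para to the alkyne. As drawn, the ethyl-bearing carbon of the ylide bonds to the hydrogen-bearing carbon of the alkyne, and the methylene end bonds to the aryl-bearing carbon. The product, `CC[C:2]1=[N:9][CH2:5][C:6](c2ccc(OC)cc2)=[CH:4]1`, has a new five-membered ring made of C2, C4, C6, C5 and N9, with no formal charges. In this ring C2 bears the ethyl group and a double bond to N9, C4 bears its hydrogen and a double bond to C6, C6 bears the methoxyphenyl group, and C5 is a methylene group between C6 and N9. Barriers from the separated molecules, in electronic energy, in the gas phase, on geometries optimised at B3LYP-D3(BJ)/def2-SVP. At B3LYP-D3(BJ)/def2-SVP this step's barrier is 5.7 kcal/mol, at B3LYP-D3(BJ)/def2-TZVP 7.4 kcal/mol: a move by +1.7 kcal/mol. In its class 415 steps are computed alike, median move +1.6 kcal/mol; the middle eight tenths reach from +1.3 kcal/mol to +2.2 kcal/mol: this step lies inside that span. For a next step of this class computed alike, add the class's median to its barrier at B3LYP-D3(BJ)/def2-SVP and allow 0.6 kcal/mol either way for the barrier at B3LYP-D3(BJ)/def2-TZVP: in eight of ten cases or more a counted step stayed within the allowance. With nothing added this step's barriers at B3LYP-D3(BJ)/def2-SVP and at B3LYP-D3(BJ)/def2-TZVP lie 1.7 kcal/mol apart; with the median added the sum reads 7.3 kcal/mol and misses by 0.1 kcal/mol: within the allowance. This step is itself among the 415 steps counted.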